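The forecaster saw a drawn reaction and the bonds that change. It saw no number from any calculation, neither an energy nor a distance. The drawing is this: `C=C/[CH:8]=[N+:9](\C)[CH2-:1].CC(C)[C:7]#[CH:3]>>C=C[C@H:8]1[N:9](C)[CH2:1][CH:3]=[C:7]1C(C)C`.

The step drawn here, read from left to right, is a 1,3-dipolar cycloaddition of an azomethine ylide to an alkyne.

Partner A is `C=C/[CH:8]=[N+:9](/[CH2-:1])C`, which bears C1, C8 and N9, and partner B is `[CH:3]#[C:7]C(C)C`, which bears C3 and C7.

What can anyone read from this drawing? In partner A, N9 bears a methyl group and stands between C1 and C8. As drawn, N9 carries a positive charge and C1 a negative one, and C8 bears the vinyl group. In partner B, C3 is the terminal carbon of the triple bond, and C7 bears the isopropyl group. Two bonds form, C8-C7 and C1-C3. The product holds a five-membered ring. C7-C3 is drawn triple on the left and double on the right, while C8-N9 is drawn double on the left and single on the right.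

The drawing leaves three things open: the height of the barrier, the lengths of the new bonds at the saddle point, and the place of that point on the path. On the barrier, the forecaster reasoned that the alkyne would offer no strong electronic pull. It thought that the vinyl group on C8 would delocalise the ylide and add to the barrier. It judged that the small alkyne and the open end at C1 would ease the approach. On the lengths, the forecaster expected C1-C3 to be the shorter bond at the transition state. It reasoned that C1 should carry most of the negative charge and that its pairing with the unsubstituted C3 should be electronically favoured. It thought that a reduced coefficient at C8 should lengthen C8-C7. On the place along the path, the forecaster concluded that a reactive dipole in an exothermic addition should give an early transition state.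

Each of these needs a number, and the calculation supplies them in turn. Does anything stand between the two sides? The path runs in one stage, and its saddle point has a single imaginary frequency of 309i cm-1.

Before any energy can be weighed, its terms must be fixed: unless something else is named, an energy here is an enthalpy at B3LYP-D3(BJ)/def2-TZVP on geometries from B3LYP-D3(BJ)/def2-SVP in the gas phase and a barrier is counted from the separated molecules. What does the whole step have to give? The calculation has a reaction energy of -66.8 kcal/mol in enthalpy between the separate, relaxed molecules of the two sides at B3LYP-D3(BJ)/def2-TZVP//B3LYP-D3(BJ)/def2-SVP in the gas phase.

Two heights deserve asking for. One is a barrier of 5.8 kcal/mol in enthalpy above the complex of the two partners at B3LYP-D3(BJ)/def2-TZVP//B3LYP-D3(BJ)/def2-SVP in the gas phase. The other is a barrier of 1.5 kcal/mol in enthalpy above the separated molecules at B3LYP-D3(BJ)/def2-TZVP//B3LYP-D3(BJ)/def2-SVP in the gas phase. The blind forecast of 13.5 kcal/mol for the barrier in enthalpy above the separated molecules at B3LYP-D3(BJ)/def2-TZVP//B3LYP-D3(BJ)/def2-SVP in the gas phase was 12.0 kcal/mol too high.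

What does it cost to bring the two molecules into shape, and what comes back? The electronic distortion energy of partner A at B3LYP-D3(BJ)/def2-SVP in the gas phase, 5.1 kcal/mol, is smaller than that of partner B, 6.8 kcal/mol. Against this stands an electronic interaction energy of -14.1 kcal/mol between the two distorted partners at the transition state at B3LYP-D3(BJ)/def2-SVP in the gas phase.

Now the geometry, one bond at a time. The optimised saddle point has a C8-C7 distance of 2.62 Å at the transition state. The forecast of 2.45 Å for C8-C7 was 0.17 Å too short.

The second new bond comes next, with a C1-C3 distance of 2.35 Å. The forecast of 2.22 Å for C1-C3 was 0.13 Å too short, which counts as a hit.

What scale should these lengths be read on? The product end of the path supplies it, with a C8-C7 distance of 1.52 Å at the product end of the path and a C1-C3 distance of 1.50 Å.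

A distance still leaves the bonding itself unknown. Charges are IAO charges and bond orders are Wiberg bond orders in the IAO basis, at B3LYP-D3(BJ)/def2-SVP. The saddle point has a C8-C7 bond order of 0.16 at the transition state and a C1-C3 bond order of 0.26. Among the bonds already present in the partners, the same point has a C8-N9 bond order of 1.28, an N9-C1 bond order of 1.33 and a C7-C3 bond order of 2.62.

How far have the new bonds come on the scale of their whole change? C8-C7 has made 15% of its change in bond order, and C1-C3 has made 24% of its change in bond order. On average the two forming bonds stand at 19% of their change in bond order.

Has charge passed between the molecules by then? Partner A has given up 0.10 e of charge at the transition state, and partner B has taken up 0.10 e of charge at the transition state.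

Where, then, does the saddle point stand on the path? The blind forecast that the transition state would be early holds: the saddle point is early. For steps of this kind the more reliable ωB97M-V/def2-TZVP puts the reaction energy about 11 kcal/mol lower than B3LYP-D3(BJ)/def2-TZVP does, which would make it about -78 kcal/mol in enthalpy for this step.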